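The question is how high the barrier of the step `COCC(=O)[N:7]=[S@:1](C)[CH2:3][C:4](Cl)=[CH2:5]>>COCC(=O)[N:7]([CH2:5][C:4](Cl)=[CH2:3])[S:1]C` stands and what its transition state looks like. The forecaster could see the structures and the bonds that change, and it could see no number of the calculation.

The step drawn here, read from left to right, is a [2,3] rearrangement of an allyl sulfilimine to an N-allyl sulfenamide.

The drawing is read first. S1 carries a methyl group, the chain through C3 and a double bond to N7, and N7 bears the acyl group. C4 carries the chlorine and stands between C3 and C5, with C5 as the methylene end of the drawn double bond. No ring stands in either drawn molecule. On the right of the arrow N7 holds C5 as well as S1. The methyl group on S1 and the acyl group on N7 appear there unchanged. So C5-N7 forms, C3-S1 breaks, S1-N7 and C5-C4 each drop to a single bond and C4-C3 rises to a double bond.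

The forecaster expected the acyl group on N7 to delocalise the nitrogen lone pair into the carbonyl and to raise the barrier somewhat. It reasoned that the chlorine on C4 would make C5 a slightly better acceptor for the incoming nitrogen. It thought that the developing allyl character would weaken C3-S1 as well. The forecaster judged that the nitrogen would remain electron-rich enough for the attack on C5. The forecaster pictured a charge-separated reactant going over into a neutral sulfenamide with a strong carbon-nitrogen single bond. The forecaster concluded that the step would be clearly exothermic, and it inferred that the transition state should resemble the reactant and be early. From there one would expect C3-S1 to be stretched only moderately at the saddle point, and C5-N7 should still be long and distant from its final value.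

Now to the calculation, whose saddle point has a single imaginary frequency of 220i cm-1. The imaginary mode divides its motion between the two bonds: of the stretching of the two forming and breaking bonds in the imaginary mode, C5-N7 makes up 57%, and of the stretching of the two forming and breaking bonds in the imaginary mode, C3-S1 makes up 43%.

The bond that breaks opens the path with C3-S1 at 1.86 Å at the reactant end of the path. Next comes C3-S1 at 2.25 Å at the transition state. The forecast of 2.35 Å for C3-S1 turned out 0.10 Å too long, which counts as a hit.

The bond that forms has C5-N7 at 1.46 Å at the product end of the path. Back at the saddle point the calculation has C5-N7 at 2.32 Å at the transition state. The forecast of 2.15 Å for C5-N7 turned out 0.17 Å too short.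

For the progress of the bonds, by bond order is meant the Wiberg bond order in the IAO basis, by charge the IAO charge, at B3LYP-D3(BJ)/def2-SVP. The saddle point carries a C3-S1 bond order of 0.49 at the transition state and a C5-N7 bond order of 0.23. Within the allyl chain the optimised structure has a C4-C3 bond order of 1.30 and a C5-C4 bond order of 1.59. Set against the two ends of the path, C3-S1 has made 43% of its change in bond order, and C5-N7 has made 23% of its change in bond order. At the transition state, C3-S1 is further along than C5-N7. On average the two forming and breaking bonds stand at 33% of their change in bond order at the transition state. The blind forecast that the transition state would be early holds: this is an early transition state.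

The energies remain. For these, the level is ωB97M-V/def2-TZVP//B3LYP-D3(BJ)/def2-SVP in the gas phase, the energies are given in electronic energy with zero-point energy and a barrier is counted from the minimum at the reactant end of the path, unless something else is named. Across the whole step the calculation arrives at a reaction energy of -24.4 kcal/mol between the minima at the two ends of the path, in electronic energy with zero-point energy at ωB97M-V/def2-TZVP//B3LYP-D3(BJ)/def2-SVP in the gas phase.

For the height of the barrier itself, keeping the structures of the saddle point and of the minima on both sides as B3LYP-D3(BJ)/def2-SVP gave them, the barrier in electronic energy with zero-point energy above the minimum at the reactant end of the path in the gas phase is 7.0 kcal/mol at B3LYP-D3(BJ)/def2-SVP, 11.5 kcal/mol at B3LYP-D3(BJ)/def2-TZVP, 15.8 kcal/mol at M06-2X/def2-TZVP, 16.6 kcal/mol at ωB97X-D/def2-TZVP and 16.5 kcal/mol at ωB97M-V/def2-TZVP. The blind forecast of 22.0 kcal/mol for the barrier in electronic energy with zero-point energy above the minimum at the reactant end of the path at ωB97M-V/def2-TZVP//B3LYP-D3(BJ)/def2-SVP in the gas phase turned out 5.5 kcal/mol too high.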